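Two bonds have to be made in `CC[C:8]([CH:1]=[CH2:4])=[CH2:9].O=C[C:6](Cl)=[CH2:5]>>CC[C:8]1=[CH:1][CH2:4][C@:6](Cl)(C=O)[CH2:5][CH2:9]1`, and the double bonds of both molecules are rearranged. The open-chain diene carries its carbons in the row C9, C8, C1, C4, with methylene ends at C9 and C4 and an ethyl group on C8, its one substituent; C1 bears a single hydrogen. The alkene has a methylene carbon at C5, while C6 bears a chlorine atom and a formyl group. C4-C6 forms between a methylene end of the diene and the substituted carbon of the alkene, and C9-C5 forms between the other methylene end and the methylene carbon of the alkene. In the same step C4-C1, C8-C9 and C6-C5 each drop to a single bond, and C1-C8 rises to a double bond. The product is a cyclohexene whose new ring has six atoms, with C6 and C8 opposite each other on it; C6 now bears chlorine, formyl and two ring carbons. The path taken up here is endo, with formyl as the reference group, and s-cis at the carbonyl group on C6.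

For this reaction's class there is a card (a summary in numbers, counted over reactions of one class), made from 42 reactions that we computed ourselves; as drawn, each is a Diels-Alder reaction; all of them pair a 2-substituted open-chain diene with a 1,1-disubstituted alkene; where a reaction has more than one path, the card counts the one that puts the dienophile's carbonyl, cyano or nitro group endo (under the diene, towards its two inner carbons) and places the carbon that bears it 1,4 to the diene's substituted carbon on the new ring. The setting: electronic energy, ωB97M-V/def2-TZVP//B3LYP-D3(BJ)/def2-SVP, the gas phase; a barrier is measured from the separated molecules. The card's barriers: median 16.1 kcal/mol; eight in ten from 12.9 kcal/mol to 18.7 kcal/mol. The card checks itself: one member is left out and estimated by the median of the rest, and so each in turn; the mean miss is 1.8 kcal/mol, and 60% of the members are met within two kcal/mol. The card's estimate for this reaction, made without it, comes to 16.2 kcal/mol. This reaction's calculated barrier is 14.1 kcal/mol. Against the card's middle eight tenths this barrier lies inside the span. The estimate missed by 2.1 kcal/mol, too high; that is about as large as the card's mean error of 1.8 kcal/mol. At the saddle point, C4-C6 spans 2.52 Å to 2.87 Å over the card's middle eight tenths, is estimated at 2.70 Å and calculated at 2.69 Å; C9-C5 spans 1.97 Å to 2.08 Å over the card's middle eight tenths, is estimated at 2.02 Å and calculated at 2.03 Å. Which of the two forming bonds is the longer, the estimate has right: C4-C6.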